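What is the barrier of the step `C[N+:2](=[CH2:8])[N-:7]C(=O)C(F)(F)F.C/[CH:5]=[CH:6]\[N+](=O)[O-]>>C[N:2]1[CH2:8][C@@H:5](C)[C@@H:6]([N+](=O)[O-])[N:7]1C(=O)C(F)(F)F`, and what does its transition state look like?

The forecaster could see the structures, the bonds that change, the level and the medium, and it could see no number of the calculation. As drawn, from left to right, this step is a 1,3-dipolar cycloaddition of an azomethine imine to an alkene. Partner A is `[CH2:8]=[N+:2](C)[N-:7]C(=O)C(F)(F)F`, which bears N2, N7 and C8, and partner B is `C/[CH:5]=[CH:6]\[N+](=O)[O-]`, which bears C5 and C6. The product is `C[C@@H]1CN(C)N(C(=O)C(F)(F)F)[C@@H]1[N+](=O)[O-]`, which holds a five-membered ring.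

In partner A, N2 carries a methyl group and a positive formal charge and is doubly bonded to the methylene carbon C8, and N7 carries a negative formal charge and the trifluoroacetyl group. In partner B, C5 carries a methyl group and C6 carries the nitro group. Two bonds form, C8-C5 and N7-C6. C8-N2 drops to a single bond, and C5-C6 drops to a single bond. The transition state in question is endo.

From these structures the forecaster reasoned that the nitro group would make C5 the electrophilic site of the alkene. It reasoned, mistakenly, that C8 would be the stronger nucleophile of the two ends of the dipole; in an azomethine imine the nucleophilic end is the terminal nitrogen, here N7. The forecaster argued that the trifluoroacetyl group on N7 would delocalize the nitrogen lone pair and pull further through its trifluoromethyl group. C8-C5 was therefore expected to be the more advanced new bond, well developed at the transition state but unfinished. N7-C6 was expected to lag well behind, since on that view N7 should be a weak nucleophile and C6 should prefer to gather negative charge. The forecaster reasoned that two things would push the barrier up: the trifluoroacetyl group should deactivate the dipole, and the methyl group on C5 should hinder approach to that carbon. The forecaster concluded that a strongly exothermic step would reach its transition state early.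

The answer starts with the geometry: how long are the two forming bonds at the saddle point? The optimised structure has C8-C5 measuring 2.00 Å at the transition state. The forecast of 2.12 Å for C8-C5 turned out 0.12 Å too long, which counts as a hit. On the nitrogen side, the same structure has N7-C6 measuring 2.43 Å. The forecast of 2.60 Å for N7-C6 turned out 0.17 Å too long. The path ends with C8-C5 measuring 1.56 Å at the product end of the path and N7-C6 measuring 1.43 Å.

By bond order is meant the Wiberg bond order in the IAO basis, by charge the IAO charge, at B3LYP-D3(BJ)/def2-SVP. How far have the bonds come? The saddle point carries C8-C5 with a bond order of 0.50 at the transition state and N7-C6 with a bond order of 0.21. The two bonds drawn double in the reactants stand at C8-N2 with a bond order of 1.29 and C5-C6 with a bond order of 1.41. C8-C5 has made 51% of its change in bond order, and N7-C6 has made 21% of its change in bond order. C8-C5 is further along than N7-C6 at the transition state, with a synchronicity of 0.57 at the transition state. The two forming bonds have made 36% of their change in bond order on average at the transition state. The blind forecast that the transition state would be early holds: the transition state is early.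

What passes between the partners at that point? Partner A has given up 0.08 e of charge at the transition state, and partner B has taken up 0.08 e of charge at the transition state. The frontier orbitals of the separate molecules belong here too. Partner A shows the HOMO of partner A at -7.0 eV at B3LYP-D3(BJ)/def2-SVP and the LUMO of partner A at -2.2 eV at B3LYP-D3(BJ)/def2-SVP. Partner B shows the HOMO of partner B at -8.0 eV at B3LYP-D3(BJ)/def2-SVP and the LUMO of partner B at -2.5 eV at B3LYP-D3(BJ)/def2-SVP. For the two possible pairings, the gap from the HOMO of partner B to the LUMO of partner A at B3LYP-D3(BJ)/def2-SVP, 5.7 eV, is larger than the gap from the HOMO of partner A to the LUMO of partner B at B3LYP-D3(BJ)/def2-SVP, 4.5 eV.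

The last question is the energy: how high is the climb, and what does the whole step deliver? What follows is enthalpy at ωB97M-V/def2-TZVP on geometries from B3LYP-D3(BJ)/def2-SVP in the gas phase, with each barrier counted from the separated molecules, wherever nothing else is named. For the whole step, the calculation has a reaction energy of -43.5 kcal/mol in enthalpy between the separate, relaxed molecules of the two sides at ωB97M-V/def2-TZVP//B3LYP-D3(BJ)/def2-SVP in the gas phase. On the way to the saddle point, the electronic distortion energy of partner A at B3LYP-D3(BJ)/def2-SVP in the gas phase, 17.2 kcal/mol, is larger than that of partner B, 13.2 kcal/mol. The saddle point also carries an electronic interaction energy of -25.8 kcal/mol between the two distorted partners at the transition state at B3LYP-D3(BJ)/def2-SVP in the gas phase. In electronic energy, the climb appears as a barrier that comes to 4.7 kcal/mol in electronic energy above the separated molecules at B3LYP-D3(BJ)/def2-SVP in the gas phase. One set of structures, the saddle point and the minima on both sides as optimised at B3LYP-D3(BJ)/def2-SVP, gives a barrier in enthalpy above the separated molecules in the gas phase of 5.7 kcal/mol at B3LYP-D3(BJ)/def2-SVP, 15.7 kcal/mol at B3LYP/6-31G(d), 5.1 kcal/mol at B3LYP-D3(BJ)/6-31G(d), 8.4 kcal/mol at ωB97X-D/def2-SVP and 13.2 kcal/mol at ωB97M-V/def2-TZVP. The blind forecast of 14.0 kcal/mol for the barrier in enthalpy above the separated molecules at ωB97M-V/def2-TZVP//B3LYP-D3(BJ)/def2-SVP in the gas phase turned out 0.8 kcal/mol too high, which counts as a hit.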